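Start with the groups that sit on the reacting atoms, as the reaction draws them: `[CH:6]#[N+:5][NH-:2].C[C:9]#[C:3]c1ccccc1>>C[c:9]1[nH:2][n:5][cH:6][c:3]1-c1ccccc1`. The step drawn here, read from left to right, is a 1,3-dipolar cycloaddition of a nitrile imine to an alkyne.

Take the left-hand molecule, `[CH:6]#[N+:5][NH-:2]`. You see a chain of three heavy atoms: C6, N5 and N2. C6 carries one hydrogen and is joined to N5 by a triple bond. N5 stands in the middle of the chain, with a formal positive charge and no hydrogen. N2 sits at the other end, with a formal negative charge and one hydrogen. Neither end of the chain carries a carbon substituent.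

What about the partner, `C[C:9]#[C:3]c1ccccc1`? This alkyne has its triple bond between C9 and C3, and the two ends differ: C9 bears a methyl group, and C3 bears a phenyl ring. Neither alkyne carbon carries a hydrogen.

Which atoms meet? The carbon end of the chain, C6, joins C3, the carbon with the phenyl ring. The nitrogen end, N2, joins C9, the carbon with the methyl group. C6-C3 forms and N2-C9 forms: two new bonds. At the saddle point the reacting atoms form a ring of five atoms.

And the two triple bonds? Write the product's ring with alternating single and double bonds, and you can read them off: C6-N5 drops to a double bond, and C3-C9 drops to a double bond.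

The product, `C[c:9]1[nH:2][n:5][cH:6][c:3]1-c1ccccc1`, holds a new five-membered ring of three carbons and two nitrogens, and its formal charges are gone. N2 keeps its hydrogen, C6 its hydrogen, C3 its phenyl ring and C9 its methyl group.

Electronic energies in the gas phase, barriers from the separated molecules; both levels on geometries from B3LYP-D3(BJ)/def2-SVP. -6.2 kcal/mol: by so much this step's barrier moves from B3LYP/def2-SVP, 14.8 kcal/mol, to B3LYP-D3(BJ)/def2-SVP, 8.6 kcal/mol. The class's own record, 103 steps computed alike: a median move of -5.8 kcal/mol, eight of ten from -7.5 kcal/mol to -4.8 kcal/mol: this step lies inside that span. A next step of this class computed alike: its barrier at B3LYP/def2-SVP plus the class's median, give or take 1.7 kcal/mol, is what to expect at B3LYP-D3(BJ)/def2-SVP: it held in eight of ten or more of these steps. For this step the sum is 9.0 kcal/mol and the barrier at B3LYP-D3(BJ)/def2-SVP 8.6 kcal/mol: 0.4 kcal/mol apart, within the allowance; without the median added the miss is 6.2 kcal/mol; this step is one of the 103 steps counted.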